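Notes to self on the diazo ketone plus alkene case, forecast against calculation.

On seeing the structures, the forecaster thought of a dipolar cycloaddition that would close a pyrazoline ring in a single event. The forecaster reasoned that the acetyl group should make the dipole electron-poor, and that the methyl and cyclopropyl groups should make the alkene electron-rich. It reasoned that the unsubstituted methylene end would be the nucleophilic one and would go to the diazo carbon. The terminal nitrogen was expected to go to the substituted alkene carbon. The forecaster argued that this substituted carbon would be hard to approach and would stabilise positive charge, so that the carbon-nitrogen contact should still be long while the carbon-carbon contact should be the closer of the two. On the barrier, the forecaster judged that a stabilised dipole of reduced reactivity would react sluggishly, and it reasoned that making a quaternary carbon would add to the cost. It thought that the complex taken as starting point would already hold some stabilisation. On the look of the transition state, the forecaster concluded that it should be early, since it pictured both new bonds as long and the ring as unclosed.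

Now the structures as drawn, so I keep the labels straight. The whole step is `CC(=O)[CH:6]=[N+:8]=[N-:7].C[C:9](C1CC1)=[CH2:2]>>CC(=O)[C@H:6]1[N:8]=[N:7][C@@:9](C)(C2CC2)[CH2:2]1`. For names, partner A is `CC(=O)[CH:6]=[N+:8]=[N-:7]`, which bears C6, N7 and N8, and partner B is `[CH2:2]=[C:9](C)C1CC1`, which bears C2 and C9. C6 carries the acetyl group and a hydrogen; C9 carries the methyl group and the cyclopropyl ring; C2 is the methylene end. C6-C2 forms and N7-C9 forms, and the product `CC(=O)[C@@H:6]1[CH2:2][C@:9](C)(C2CC2)[N:7]=[N:8]1` holds a ring of five atoms next to the cyclopropane. C2-C9 drops to a single bond. At the saddle point the reacting atoms form a ring of five atoms, with the acetyl carbonyl group s-trans to the C6-N8 bond.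

Geometry comes next. The optimised saddle point has a C6-C2 distance of 2.21 Å at the transition state. On that carbon-carbon contact, the forecast of 2.20 Å for C6-C2 came out 0.01 Å too short, which counts as a hit. The other contact of the same structure shows an N7-C9 distance of 2.22 Å. The forecast of 2.72 Å for N7-C9 came out 0.50 Å too long. For reference, the finished ring has a C6-C2 distance of 1.53 Å at the product end of the path and an N7-C9 distance of 1.50 Å.

How far have the bonds come by that point? A note on definitions: the charges are IAO charges and the bond orders are of Wiberg's kind, in the IAO basis, at B3LYP-D3(BJ)/def2-SVP. In the calculation, C6-C2 has covered 36% of the way to its product bond order at the transition state, and N7-C9 has covered 33% of the way to its product bond order. The bonds that change only in order show a C2-C9 bond order of 1.51, a C6-N8 bond order of 1.23 and an N8-N7 bond order of 2.25; this last bond is drawn double in both reactant and product, and only its computed order changes. As to the position of the saddle point along the path, the blind forecast that the transition state would be early holds: this is an early transition state.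

What moves between the two molecules? The fragment charges come out as a net charge of -0.01 e on partner A at the transition state and a net charge of 0.01 e on partner B at the transition state. For the frontier orbitals, the gap from the HOMO of partner B to the LUMO of partner A at B3LYP-D3(BJ)/def2-SVP, 4.4 eV, is smaller than the gap from the HOMO of partner A to the LUMO of partner B at B3LYP-D3(BJ)/def2-SVP, 7.3 eV.

Last, the energies. The convention I use here: barriers are counted from the complex of the two partners; unless something else is named they are given in electronic energy, in the gas phase, at ωB97M-V/def2-TZVP//B3LYP-D3(BJ)/def2-SVP. The decomposition is worth keeping in the notes: the 24.6 kcal/mol of electronic energy to distort partner A, the 8.2 kcal/mol of electronic energy to distort partner B and the electronic interaction energy of -17.9 kcal/mol between them add up to the barrier of 14.9 kcal/mol in electronic energy above the separated molecules at B3LYP-D3(BJ)/def2-SVP in the gas phase. Across the whole step the calculation finds a reaction energy of -29.7 kcal/mol in electronic energy between the minima at the two ends of the path at ωB97M-V/def2-TZVP//B3LYP-D3(BJ)/def2-SVP in the gas phase. The climb itself is a barrier in electronic energy above the complex of the two partners at ωB97M-V/def2-TZVP//B3LYP-D3(BJ)/def2-SVP in the gas phase that comes to 23.7 kcal/mol. Regarding this height, the blind forecast of 17.0 kcal/mol for the barrier in electronic energy above the complex of the two partners at ωB97M-V/def2-TZVP//B3LYP-D3(BJ)/def2-SVP in the gas phase came out 6.7 kcal/mol too low.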